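`[CH:6]#[N+:1][S-:7].COC[C:4](c1ncco1)=[O:8]`

I start with what is drawn. C4 is a carbonyl carbon, double-bonded to O8. It carries two groups: a methoxymethyl group and an oxazole ring, attached through the ring carbon that sits between the ring nitrogen and the ring oxygen. The other partner is a short chain of three heavy atoms. C6 bears one hydrogen and a triple bond to N1. N1 carries a formal plus charge and S7 a formal minus charge. The step as drawn is `[CH:6]#[N+:1][S-:7].COC[C:4](c1ncco1)=[O:8]>>COC[C@:4]1(c2ncco2)[CH:6]=[N:1][S:7][O:8]1`. The step drawn here, read from left to right, is a 1,3-dipolar cycloaddition of a nitrile sulfide to a carbonyl group. This way round is computed here as a rival to the other one; whether partners of these two kinds take it in an experiment is not said here.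

Now I read off the bonds. Two bonds form: C6-C4 and S7-O8. C4-O8 drops to a single bond. C6-N1 is triple on the left and double on the right. The product holds a new five-membered ring. Its atoms run C4, C6, N1, S7, O8 and back to C4. C4 ends with four single bonds: to the methylene carbon, to the oxazole ring, to C6 and to O8. The formal charges on N1 and S7 are gone as drawn. The oxazole ring and the methoxymethyl group stay as they are.

That settles the drawing. Now I fix my terms. Barriers are counted from the complex of the two partners; unless something else is named they are given in electronic energy, in the gas phase, at B3LYP-D3(BJ)/def2-SVP. Charges are IAO charges and bond orders are Wiberg bond orders in the IAO basis. Along the path the bonds change in one stage.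

I take the open questions one at a time. Where does the transition state lie? The transition state comes at 45% of the stretch of the path in which the bonds change. At that spot I look at C6-C4 and S7-O8: at 45% of the stretch of the path in which the bonds change the electronic energy at B3LYP-D3(BJ)/def2-SVP in the gas phase is 22.2 kcal/mol above the complex of the two partners, with C6-C4 at 1.95 Å (bond order 0.43), S7-O8 at 2.47 Å (0.27). How high is the barrier? The calculation gives a barrier in electronic energy above the complex of the two partners at B3LYP-D3(BJ)/def2-SVP in the gas phase that comes to 22.2 kcal/mol. Beside it stands a barrier in electronic energy above the complex of the two partners at ωB97M-V/def2-TZVP//B3LYP-D3(BJ)/def2-SVP in the gas phase that comes to 23.2 kcal/mol. How far have the two forming bonds come by that point? The two forming bonds have made 39% of their change in bond order at the transition state, on average: by that measure (under 40% early, over 60% late) it is early; where it lies on the way, in per cent of the stretch, is another measure.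

Then I look again at C6-C4 and S7-O8: at 75% of the stretch of the path in which the bonds change the electronic energy at B3LYP-D3(BJ)/def2-SVP in the gas phase is 12.1 kcal/mol above the complex of the two partners, with C6-C4 at 1.58 Å (bond order 0.86), S7-O8 at 2.19 Å (0.60). At 75% of that stretch the path is not yet at its end: the energy there lies 16.9 kcal/mol above the minimum at the product end of the path. The step has a -4.8 kcal/mol reaction energy in electronic energy between the minima at the two ends of the path at B3LYP-D3(BJ)/def2-SVP in the gas phase. On the same geometries the more reliable ωB97M-V/def2-TZVP gives this step a reaction energy of -19.0 kcal/mol.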